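How far does the barrier of this step differ from one level of theory to another?

Let us begin with the drawing, because everything starts there: `Br/[CH:4]=[CH:2]/[CH:5]=[CH2:8].O=C(C(F)(F)F)[C:7]1=[CH:3]CCC1>>O=C(C(F)(F)F)[C@:7]12CCC[C@H:3]1[CH2:8][CH:5]=[CH:2][C@@H:4]2Br`. In the first molecule, C4 carries the bromine atom and stands at one end of the chain C4, C2, C5, C8, and C8 at the other end is a methylene end. In the second molecule, C7 carries the carbonyl group with the trifluoromethyl group on it. C7 is double-bonded to C3, which carries one hydrogen, and both atoms belong to a five-membered ring. Comparing the two sides of the drawing, you can see that two bonds form: C8-C3 and C4-C7. C5-C2 rises to a double bond. C8-C5 drops to a single bond, C2-C4 drops to a single bond, and C3-C7 drops to a single bond.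

The step drawn here, read from left to right, is a Diels-Alder reaction. The group on the reacting carbon of the ring sits under the diene's two inner atoms, and the ring that holds the reacting double bond points away from them.

At the saddle point the reacting atoms form a ring of six atoms. That saddle point and the minima on both sides were optimised at B3LYP-D3(BJ)/def2-SVP, and each other level is a single point on those geometries. Now we can put your question more exactly. What does each change of level do to the barrier? What does the dispersion term do? And how high is the barrier at each level?

For everything that comes now, the level is B3LYP-D3(BJ)/def2-SVP in the gas phase, the energies are given in electronic energy and a barrier is counted from the separated molecules, unless something else is named.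

Take the dispersion term to begin with: at B3LYP-D3(BJ)/def2-SVP, in electronic energy, the D3(BJ) dispersion term lowers the barrier, counted from the separated molecules, by 13.7 kcal/mol. Now for a different functional with a different basis set: in electronic energy in the gas phase, the change from B3LYP-D3(BJ)/def2-SVP to M06-2X/def2-TZVP//B3LYP-D3(BJ)/def2-SVP raises the barrier, counted from the separated molecules, by 7.5 kcal/mol. Another functional can also be used on the basis set of the geometry's own level, and here in electronic energy in the gas phase, the change from B3LYP-D3(BJ)/def2-SVP to PBE0-D3(BJ)/def2-SVP//B3LYP-D3(BJ)/def2-SVP lowers the barrier, counted from the separated molecules, by 1.2 kcal/mol. Two remaining levels share one functional and differ in basis set. With the first of them, in electronic energy in the gas phase, the change from B3LYP-D3(BJ)/def2-SVP to ωB97X-D/def2-SVP//B3LYP-D3(BJ)/def2-SVP raises the barrier, counted from the separated molecules, by 4.0 kcal/mol. With the second, in electronic energy in the gas phase, the change from B3LYP-D3(BJ)/def2-SVP to ωB97X-D/def2-TZVP//B3LYP-D3(BJ)/def2-SVP raises the barrier, counted from the separated molecules, by 9.0 kcal/mol.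

Those are the shifts, so what are the barriers themselves? Keeping the structures of the saddle point and of the minima on both sides as B3LYP-D3(BJ)/def2-SVP gave them, the barrier in electronic energy above the separated molecules in the gas phase is 7.8 kcal/mol at B3LYP-D3(BJ)/def2-SVP, 21.5 kcal/mol at B3LYP/def2-SVP, 15.3 kcal/mol at M06-2X/def2-TZVP, 6.6 kcal/mol at PBE0-D3(BJ)/def2-SVP, 11.8 kcal/mol at ωB97X-D/def2-SVP and 16.8 kcal/mol at ωB97X-D/def2-TZVP.

The two ends of the step can be compared in the same way, so how do the product and the separated reactants stand at each level? Taking the levels in the same order, the step has a -39.7 kcal/mol reaction energy in electronic energy between the separate, relaxed molecules of the two sides at B3LYP-D3(BJ)/def2-SVP in the gas phase. Next comes a -25.3 kcal/mol reaction energy in electronic energy between the separate, relaxed molecules of the two sides at B3LYP/def2-SVP//B3LYP-D3(BJ)/def2-SVP in the gas phase. Then come a -37.6 kcal/mol reaction energy in electronic energy between the separate, relaxed molecules of the two sides at M06-2X/def2-TZVP//B3LYP-D3(BJ)/def2-SVP in the gas phase and a -48.5 kcal/mol reaction energy in electronic energy between the separate, relaxed molecules of the two sides at PBE0-D3(BJ)/def2-SVP//B3LYP-D3(BJ)/def2-SVP in the gas phase. The remaining pair is a -46.3 kcal/mol reaction energy in electronic energy between the separate, relaxed molecules of the two sides at ωB97X-D/def2-SVP//B3LYP-D3(BJ)/def2-SVP in the gas phase and a -37.2 kcal/mol reaction energy in electronic energy between the separate, relaxed molecules of the two sides at ωB97X-D/def2-TZVP//B3LYP-D3(BJ)/def2-SVP in the gas phase.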